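The reactant `O=C1C=C(F)OC1=O` is a five-membered ring. With its labels, `F[C:9]1=[CH:1][C:6](=[O:8])[C:10](=[O:3])[O:5]1`, it carries fluorine on C9, and C9 is doubly bonded to C1, the ring's one carbon with a hydrogen. The ring oxygen O5 links C9 to C10, while C10 and C6 are neighbouring carbonyl carbons bearing O3 and O8. The step as drawn is `F[C:9]1=[CH:1][C:6](=[O:8])[C:10](=[O:3])[O:5]1>>F[C:9]([CH:1]=[C:6]=[O:8])=[O:5].[C-:10]#[O+:3]`.

As drawn, from left to right, this step is a loss of carbon monoxide from a furan-2,3-dione to an alpha-oxoketene.

Two bonds break, O5-C10 and C10-C6, and C10 leaves with O3. On the remaining chain, O5-C9 rises to a double bond, C1-C9 drops to a single bond and C6-C1 rises to a double bond, while in the departing carbon monoxide C10-O3 rises to a triple bond.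

The forecaster reasoned that two sigma bonds would be lost while only pi bonds were gained. It expected the fluorine on C9 to stabilize the developing carbonyl at that carbon. The new ketene would be conjugated with that carbonyl through C1, which should lower the cost of creating it. Carbon monoxide would leave as a very stable small molecule, and the repulsion between the neighbouring carbonyl dipoles should ease. The forecaster concluded that the electronic reaction energy would be positive. The forecaster pictured one concerted fragmentation of both ring bonds, and it judged the barrier from that picture.

One saddle point can be quoted through several numbers, so the terms of the comparison come next. By convention here, energies are given in electronic energy at ωB97M-V/def2-TZVP//B3LYP-D3(BJ)/def2-SVP in the gas phase, unless something else is named, and a barrier is counted from the reactant at its lowest located minimum. For this fragmentation the calculation arrives at a barrier of 14.2 kcal/mol in electronic energy above the reactant at its lowest located minimum at ωB97M-V/def2-TZVP//B3LYP-D3(BJ)/def2-SVP in the gas phase.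

The blind forecast of 33.0 kcal/mol for the barrier in electronic energy above the reactant at its lowest located minimum at ωB97M-V/def2-TZVP//B3LYP-D3(BJ)/def2-SVP in the gas phase was 18.8 kcal/mol too high.

The next question is what the same structures give under other functionals and basis sets. On the geometries optimised at B3LYP-D3(BJ)/def2-SVP, the saddle point's and those of the minima on both sides, the barrier in electronic energy above the reactant at its lowest located minimum in the gas phase comes to 14.6 kcal/mol at B3LYP-D3(BJ)/def2-SVP, 13.4 kcal/mol at B3LYP-D3(BJ)/6-31G(d), 17.4 kcal/mol at PBE0-D3(BJ)/def2-TZVP and 14.2 kcal/mol at ωB97M-V/def2-TZVP. Two of these values can be set against the level of the geometries. In electronic energy in the gas phase, the change from B3LYP-D3(BJ)/def2-SVP to B3LYP-D3(BJ)/6-31G(d)//B3LYP-D3(BJ)/def2-SVP lowers the barrier, counted from the reactant at its lowest located minimum, by 1.3 kcal/mol. In the second comparison, in electronic energy in the gas phase, the change from B3LYP-D3(BJ)/def2-SVP to PBE0-D3(BJ)/def2-TZVP//B3LYP-D3(BJ)/def2-SVP raises the barrier, counted from the reactant at its lowest located minimum, by 2.7 kcal/mol.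

Continuum models of two solvents come last. For the first solvent, going from the gas phase to a conductor-like polarizable continuum model of acetonitrile at B3LYP-D3(BJ)/def2-SVP, in electronic energy, raises the barrier, counted from the reactant at its lowest located minimum, by 1.8 kcal/mol. The second model of that solvent completes the pair: going from the gas phase to the SMD (solvation model based on density) continuum model of acetonitrile at B3LYP-D3(BJ)/def2-SVP, in electronic energy, raises the barrier, counted from the reactant at its lowest located minimum, by 2.4 kcal/mol. For the other solvent, going from the gas phase to a conductor-like polarizable continuum model of toluene at B3LYP-D3(BJ)/def2-SVP, in electronic energy, moves the barrier, counted from the reactant at its lowest located minimum, by 0.9 kcal/mol, which counts as about the same. With its second model, going from the gas phase to the SMD (solvation model based on density) continuum model of toluene at B3LYP-D3(BJ)/def2-SVP, in electronic energy, raises the barrier, counted from the reactant at its lowest located minimum, by 1.3 kcal/mol.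

The step leads on to its products. The path ends with a reaction energy of -3.5 kcal/mol in electronic energy between the minima at the two ends of the path at ωB97M-V/def2-TZVP//B3LYP-D3(BJ)/def2-SVP in the gas phase. The same two minima show a reaction energy of 2.7 kcal/mol in electronic energy between the minima at the two ends of the path at B3LYP-D3(BJ)/def2-SVP in the gas phase. The two sides also show a reaction energy of -2.0 kcal/mol in electronic energy between the separate, relaxed molecules of the two sides at ωB97M-V/def2-TZVP//B3LYP-D3(BJ)/def2-SVP in the gas phase.

The blind forecast of 4.0 kcal/mol for the reaction energy in electronic energy between the separate, relaxed molecules of the two sides at ωB97M-V/def2-TZVP//B3LYP-D3(BJ)/def2-SVP in the gas phase was 6.0 kcal/mol too high.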